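A forecast for this step starts from a short list: the forecaster could see the structures, the bonds that change, the level, the medium and what was asked, and it could see no number of the calculation. The reaction as drawn is `COC[C:1]1=[C:5](F)[C:7](=[O:6])[C:2](=[O:10])[O:4]1>>COC[C:1]([C:5](F)=[C:7]=[O:6])=[O:4].[C-:2]#[O+:10]`. The step drawn here, read from left to right, is a loss of carbon monoxide from a furan-2,3-dione to an alpha-oxoketene.

The drawing can be read atom by atom. The five-membered ring runs from O4 to C1, on to C5, C7 and C2, and back to O4. C1 carries the methoxymethyl group and is double-bonded to C5, and C5 carries the fluorine. C7 and C2 are neighbouring carbonyl carbons, with O6 on C7 and O10 on C2, and the ring oxygen O4 bridges C2 and C1. Two bonds break, O4-C2 and C2-C7, so C2 departs from the ring with O10 as carbon monoxide. In the drawn product, O4-C1 rises to a double bond and C5-C1 drops to a single bond. C7-C5 rises to a double bond, which gives the ketene chain of C5, C7 and O6. C1 now bears O4 as a ketone oxygen beside the methoxymethyl group, and the fluorine stays on the ketene end at C5.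

The forecaster reasoned that the repulsion of the two adjacent carbonyl groups would weaken C2-C7 from the start. Cleavage of that bond would build the cumulated ketene, and that should make it the bond stretched furthest at the transition state. The forecaster argued that O4-C2 would keep some stabilisation from its link between acyl carbon and oxygen, and that it would lag behind. At the transition state O4-C2 should have only begun to lengthen, while C2-C7 should stand roughly midway through its cleavage. The forecaster expected a strong carbon-oxygen triple bond to emerge, and it concluded that the transition state should be central. The fluorine on C5 should donate into the developing ketene, and that should lower the barrier a little. The forecaster judged that decarbonylations of furandiones would need heating to moderate temperatures, and it inferred its barrier from that.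

The calculation takes up the same questions one at a time, and the height of the step comes first. For the energies, here the level is ωB97M-V/def2-TZVP//B3LYP-D3(BJ)/def2-SVP in the gas phase, energies are told in free energy (harmonic, 1 atm) and a barrier is measured from the reactant at its lowest located minimum, save where something else is named. The calculation gives the step a barrier of 24.9 kcal/mol in free energy (harmonic, 1 atm) above the reactant at its lowest located minimum at ωB97M-V/def2-TZVP//B3LYP-D3(BJ)/def2-SVP in the gas phase. The blind forecast of 32.0 kcal/mol for the barrier in free energy (harmonic, 1 atm) above the reactant at its lowest located minimum at ωB97M-V/def2-TZVP//B3LYP-D3(BJ)/def2-SVP in the gas phase came out 7.1 kcal/mol too high. The overall change comes with a reaction energy that comes to 1.9 kcal/mol in free energy (harmonic, 1 atm) between the separate, relaxed molecules of the two sides at ωB97M-V/def2-TZVP//B3LYP-D3(BJ)/def2-SVP in the gas phase.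

How far has C2 moved from its two ring neighbours? The oxygen side runs from an O4-C2 distance of 1.39 Å at the reactant end of the path to an O4-C2 distance of 2.20 Å at the transition state. The forecast of 1.72 Å for O4-C2 came out 0.48 Å too short. The carbon side runs from a C2-C7 distance of 1.56 Å at the reactant end of the path to a C2-C7 distance of 2.16 Å at the transition state. The forecast of 2.10 Å for C2-C7 came out 0.06 Å too short, which counts as a hit.

Distances alone leave open how much of each bond remains, and for that the electronic description is needed. Here charges are IAO charges and bond orders are Wiberg bond orders in the IAO basis, at B3LYP-D3(BJ)/def2-SVP. The saddle point has O4-C2 with a bond order of 0.17 at the transition state and C2-C7 with a bond order of 0.30. The remaining framework at that point carries O4-C1 with a bond order of 1.66, C7-C5 with a bond order of 1.43 and C5-C1 with a bond order of 1.14. The two carbonyl groups of the ring appear there as C2-O10 with a bond order of 2.44 and C7-O6 with a bond order of 1.99. The three atoms of the breaking bonds begin as O4 with a charge of -0.30 e at the reactant end of the path, C2 with a charge of 0.47 e and C7 with a charge of 0.27 e. The saddle point then has O4 with a charge of -0.40 e at the transition state, C2 with a charge of 0.26 e and C7 with a charge of 0.40 e.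

What remains is the shape of the path and the position of the saddle point on it. Along the path the bonds change in one stage. Along the path O4-C2 changes before C2-C7. O4-C2 stands at 84% of its change in bond order at the transition state, and C2-C7 stands at 66% of its change in bond order. The forecast that C2-C7 would be stretched furthest and that O4-C2 would lag behind does not hold. The two breaking bonds have made 75% of their change in bond order on average. The blind forecast that the transition state would be central does not hold: this is a late transition state.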